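`N#CC[N:6]=[N+:5]=[N-:2].CCOC(=O)[C:7]#[CH:3]`

Five atoms make up the ring in which the bonds change at the saddle point: N6, N5 and N2 of the azide `N#CC[N:6]=[N+:5]=[N-:2]`, with C7 and C3 of the alkyne `[CH:3]#[C:7]C(=O)OCC`. In the azide, N5 stands between N6 and N2, N2 is the end of the chain, and N6 carries the methylene with the cyano group. In the alkyne, C7 carries the ester group and C3 carries a hydrogen. Two bonds form, N6-C3 and N2-C7, and the product is `CCOC(=O)c1cn(CC#N)nn1`. As drawn, from left to right, this step is a 1,3-dipolar cycloaddition of an azide to an alkyne.

Where do the structures come from? The saddle point and the minima on both sides were optimised at B3LYP-D3(BJ)/def2-SVP in the gas phase. Each further level below is a single point on those geometries.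

How high is the barrier at the geometries' own level, and what energy separates the two sides? Unless something else is named, an energy here is an electronic energy at B3LYP-D3(BJ)/def2-SVP in the gas phase, and a barrier is counted from the separated molecules. The saddle point comes out with a barrier in electronic energy above the separated molecules at B3LYP-D3(BJ)/def2-SVP in the gas phase that comes to 11.4 kcal/mol. Across the step stands a reaction energy of -78.4 kcal/mol in electronic energy between the separate, relaxed molecules of the two sides at B3LYP-D3(BJ)/def2-SVP in the gas phase.

The name of the next level differs from the geometries' own in its basis set. What does B3LYP-D3(BJ)/6-31G(d) give for the step that closes N6-C3 and N2-C7? This single point yields a barrier in electronic energy above the separated molecules at B3LYP-D3(BJ)/6-31G(d)//B3LYP-D3(BJ)/def2-SVP in the gas phase that comes to 10.7 kcal/mol. For the two sides it carries a reaction energy of -79.5 kcal/mol in electronic energy between the separate, relaxed molecules of the two sides at B3LYP-D3(BJ)/6-31G(d)//B3LYP-D3(BJ)/def2-SVP in the gas phase. Set against B3LYP-D3(BJ)/def2-SVP, B3LYP-D3(BJ)/6-31G(d)//B3LYP-D3(BJ)/def2-SVP moves the barrier, counted from the separated molecules, by 0.8 kcal/mol, which counts as about the same, both in electronic energy in the gas phase.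

The next name keeps that basis set and loses the suffix of the functional. What stands at B3LYP/6-31G(d)? Here the calculation arrives at a barrier in electronic energy above the separated molecules at B3LYP/6-31G(d)//B3LYP-D3(BJ)/def2-SVP in the gas phase that comes to 16.1 kcal/mol. Across the step comes a reaction energy of -74.4 kcal/mol in electronic energy between the separate, relaxed molecules of the two sides at B3LYP/6-31G(d)//B3LYP-D3(BJ)/def2-SVP in the gas phase. Set against B3LYP-D3(BJ)/def2-SVP, B3LYP/6-31G(d)//B3LYP-D3(BJ)/def2-SVP raises the barrier, counted from the separated molecules, by 4.6 kcal/mol, both in electronic energy in the gas phase.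

A new functional name enters next, on that basis set again. What does M06-2X/6-31G(d) give? This single point shows a barrier in electronic energy above the separated molecules at M06-2X/6-31G(d)//B3LYP-D3(BJ)/def2-SVP in the gas phase that comes to 15.3 kcal/mol. For the two sides there is a reaction energy of -83.7 kcal/mol in electronic energy between the separate, relaxed molecules of the two sides at M06-2X/6-31G(d)//B3LYP-D3(BJ)/def2-SVP in the gas phase. Set against B3LYP-D3(BJ)/def2-SVP, M06-2X/6-31G(d)//B3LYP-D3(BJ)/def2-SVP raises the barrier, counted from the separated molecules, by 3.8 kcal/mol, both in electronic energy in the gas phase.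

That functional name then returns with another basis set. How high is the saddle point at M06-2X/def2-TZVP? The answer is a barrier in electronic energy above the separated molecules at M06-2X/def2-TZVP//B3LYP-D3(BJ)/def2-SVP in the gas phase that comes to 19.1 kcal/mol. Across the step stands a reaction energy of -75.4 kcal/mol in electronic energy between the separate, relaxed molecules of the two sides at M06-2X/def2-TZVP//B3LYP-D3(BJ)/def2-SVP in the gas phase. Set against B3LYP-D3(BJ)/def2-SVP, M06-2X/def2-TZVP//B3LYP-D3(BJ)/def2-SVP raises the barrier, counted from the separated molecules, by 7.7 kcal/mol, both in electronic energy in the gas phase.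

One further name remains, and it shares its basis set with the geometries' own level. What does ωB97X-D/def2-SVP give for the climb from the separated azide and alkyne to the saddle point? This single point yields a barrier in electronic energy above the separated molecules at ωB97X-D/def2-SVP//B3LYP-D3(BJ)/def2-SVP in the gas phase that comes to 15.2 kcal/mol. For the two sides it carries a reaction energy of -85.3 kcal/mol in electronic energy between the separate, relaxed molecules of the two sides at ωB97X-D/def2-SVP//B3LYP-D3(BJ)/def2-SVP in the gas phase. Set against B3LYP-D3(BJ)/def2-SVP, ωB97X-D/def2-SVP//B3LYP-D3(BJ)/def2-SVP raises the barrier, counted from the separated molecules, by 3.8 kcal/mol, both in electronic energy in the gas phase.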